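`CO[C:6]1=[C:9](c2ccncc2)[CH2:7][S:8](=O)(=O)[CH2:3]1>>CO[C:6]([C:9](c1ccncc1)=[CH2:7])=[CH2:3].O=[S:8]=O`

`CO[C:6]1=[C:9](OC(C)C)[CH2:7][S:8](=O)(=O)[CH2:3]1>>CO[C:6]([C:9](OC(C)C)=[CH2:7])=[CH2:3].O=[S:8]=O`

The two reactions drawn here belong to one class: read from left to right, each is a cheletropic loss of sulfur dioxide from a 3-sulfolene to a diene.

One change separates the two structures: the group on C9. The 4-pyridyl member has a pyridine ring there, bonded through the ring carbon para to its nitrogen; the isopropoxy member has an isopropoxy group, bonded through its oxygen. Everything else is common to both. Each reactant is a five-membered ring made of C6, C9, C7, S8 and C3. S8 is the sulfone sulfur, carrying two oxo oxygens and flanked by the methylene carbons C7 and C3. C6 and C9 share the ring double bond, and C6 carries a methoxy group.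

The bond changes are the same in both reactions. C7-S8 and C3-S8 break, and S8 leaves the ring with its two oxygens. No new bond forms between atoms that were apart. In the carbon chain, C9-C6 drops to a single bond, C7-C9 rises to a double bond and C6-C3 rises to a double bond.

The varied group sits on C9, an atom that keeps all its neighbours. C9 is directly bonded to C7, one of the two carbons whose bond to S8 breaks, and it reaches C3 through C6. Each organic product is an open diene with the chain C3, C6, C9, C7, methylene ends at C3 and C7, the methoxy group on C6 and the varied group on C9. The other product in both reactions is sulfur dioxide.

No structure is optimised anew for the other kind of energy: geometries and harmonic frequencies are those of B3LYP-D3(BJ)/def2-SVP; the level B3LYP-D3(BJ)/def2-SVP and the gas phase hold for every barrier here; both members' barriers are counted from the reactant at its lowest located minimum; a gap is called only where it is larger than 1.0 kcal/mol; for the free energies every molecule counts as an ideal gas at 1 atm and 298.15 K.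

The 4-pyridyl member comes to a barrier of 19.9 kcal/mol in electronic energy, the isopropoxy member to one of 18.1 kcal/mol: the two lie 1.8 kcal/mol apart, and the isopropoxy member has the lower barrier.

In free energy one finds a barrier of 17.4 kcal/mol for the 4-pyridyl member and of 16.4 kcal/mol for the isopropoxy member: the two lie 1.0 kcal/mol apart, too close to call.

With the change of the kind of energy the 4-pyridyl member's barrier moves by -2.5 kcal/mol and the isopropoxy member's by -1.7 kcal/mol; taken as the isopropoxy member's barrier less the 4-pyridyl member's, the gap is -1.8 kcal/mol in electronic energy and -1.0 kcal/mol in free energy, a move of 0.8 kcal/mol.

Over 397 counted pairs, made of 293 reactions of this class, 2.5 kcal/mol is the median size of a barrier's move and 0.4 kcal/mol that of a gap's; eight of ten gaps move by 1.2 kcal/mol or less; 225 of the pairs have a gap that is called in electronic energy: in free energy the order is kept in 179 of these, turned round in none and too close to call in 46; this pair is one of those counted.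

Turning to a further pair of the class, the estimate of the gap in free energy is the gap in electronic energy, to within 1.2 kcal/mol in eight cases of ten; against a gap's 0.4 kcal/mol, a barrier's own median move is 2.5 kcal/mol: twice as much or more; these numbers leave aside how near the harmonic treatment comes to the truth.

This pair's own move of the gap, 0.8 kcal/mol, lies within the 1.2 kcal/mol of eight in ten; the isopropoxy member has the lower barrier in electronic energy; in free energy the two are too close to call.

How often such an estimate holds was counted on some computed cases of the class; for further cases it may hold less often.

The electronic barriers are better taken from ωB97M-V/def2-TZVP, which on the same geometries gives 32.0 kcal/mol for the 4-pyridyl member and 32.4 kcal/mol for the isopropoxy member. By those values the two barriers are too close to rank. In free energy, by the same corrections as above, they become 29.5 kcal/mol for the 4-pyridyl member and 30.7 kcal/mol for the isopropoxy member, so there the 4-pyridyl member has the lower barrier.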